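Given `C/[CH:4]=[C:3](C)\[C:7](N)=[C:6](/N)O>>C[C@H:4]1[C@@:6](N)(O)[C:7](N)=[C:3]1C`, the forecaster thought of a thermal four-electron electrocyclization.

What can be read off the drawing? The open chain runs C4, C3, C7, C6, with one double bond at C4-C3 and another at C7-C6. C4 carries a methyl group and a hydrogen, and C3 carries a methyl group. C7 bears an amino group, while C6 bears an amino group and a hydroxy group. C6-C4 forms and closes a four-membered ring. C7-C3 rises to a double bond. C6-C7 drops to a single bond, and C3-C4 drops to a single bond. In the ring as drawn, C4 and C6 are stereocentres, each with four single bonds. C3 and C7 are the two doubly bonded ring carbons and keep their methyl and amino groups. No atom leaves the molecule, and the two structures are isomers.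

How high should the barrier be? The forecaster reasoned that closing an open diene to a four-membered ring is costly. It argued that the termini would still stand apart while the two double bonds were already disturbed. It thought the amino and hydroxy groups should narrow the orbital gap that governs the closure. That effect would bring the barrier down relative to the unsubstituted diene. The forecaster also expected part of the conjugation of the open chain to be lost on closing. The forecaster guessed a barrier a little below that of the unsubstituted diene.

How long should the forming bond be? The forecaster reasoned that closures of this kind have a characteristic separation of the termini at the saddle point. The substituents on both termini should hold C6 and C4 slightly further apart than that.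

Where on the path should the saddle point lie? The forecaster concluded from that separation that the transition state would be central, near the middle of the change from open diene to closed ring.

Now the calculation, and first the shape of the path. The path runs in one stage.

How high is the climb? What follows is electronic energy at ωB97M-V/def2-TZVP on geometries from B3LYP-D3(BJ)/def2-SVP in the gas phase wherever nothing else is named, with each barrier counted from the minimum at the reactant end of the path. With the saddle point and the minima on both sides kept as optimised at B3LYP-D3(BJ)/def2-SVP, the barrier in electronic energy above the minimum at the reactant end of the path in the gas phase comes to 46.5 kcal/mol at B3LYP-D3(BJ)/def2-SVP, 49.5 kcal/mol at M06-2X/def2-TZVP and 47.9 kcal/mol at ωB97M-V/def2-TZVP. The blind forecast of 40.0 kcal/mol for the barrier in electronic energy above the minimum at the reactant end of the path at ωB97M-V/def2-TZVP//B3LYP-D3(BJ)/def2-SVP in the gas phase came out 7.9 kcal/mol too low.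

What does the whole step cost? Between its two ends the calculation puts a 9.1 kcal/mol reaction energy in electronic energy between the minima at the two ends of the path at ωB97M-V/def2-TZVP//B3LYP-D3(BJ)/def2-SVP in the gas phase.

The new ring bond is the next question. The path takes this bond to a C6-C4 distance of 1.60 Å at the product end of the path, and it passes through a C6-C4 distance of 2.29 Å at the transition state. The forecast of 2.15 Å for C6-C4 came out 0.14 Å too short, which counts as a hit.

What happens to the electrons at the two ends of that bond? The charges are IAO charges and the bond orders are of Wiberg's kind, in the IAO basis, at B3LYP-D3(BJ)/def2-SVP. The first terminus has C6 with a charge of 0.33 e at the reactant end of the path and C6 with a charge of 0.29 e at the transition state. The second terminus has C4 with a charge of -0.18 e at the reactant end of the path and C4 with a charge of -0.21 e at the transition state.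

How far have the bonds come? The new bond appears as C6-C4 with a bond order of 0.41, and C6-C4 has made 43% of its change in bond order. The three bonds of the old chain stand as C6-C7 with a bond order of 1.17, C7-C3 with a bond order of 1.46 and C3-C4 with a bond order of 1.31. The blind forecast that the transition state would be central holds: this is a central transition state.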